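Groups to start with, read straight off the drawing: `O=[C:8]1[CH2:4]/[C:2](=C/Cc2ccccc2)[O:3]1>>O=[C:8]=[O:3].C(Cc1ccccc1)=[C:2]=[CH2:4]`. The reactant is a ring of four atoms, and walking round it goes C2 to C4, C4 to C8, C8 to O3, and O3 back to C2. C8 is the carbonyl carbon: it bears the unlabelled carbonyl oxygen, has no hydrogen, and has C4 and O3 as its other two neighbours. C4 is a plain methylene between C2 and C8, with two hydrogens and no substituent. O3 is the ring oxygen, bonded to C8 on one side and to C2 on the other, which makes the ring a cyclic ester. C2 has no hydrogen either and carries the alkylidene group: a double bond out of the ring to an unlabelled carbon, which bears one hydrogen and a benzyl group. Two carbons stand between C2 and the phenyl ring, the alkene carbon and the methylene of the benzyl group. The only heteroatoms in the molecule are O3 and the carbonyl oxygen on C8. The products are carbon dioxide, `O=[C:8]=[O:3]`, and the allene, `C(Cc1ccccc1)=[C:2]=[CH2:4]`.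

As drawn, from left to right, this step is a loss of carbon dioxide from a 4-alkylidene beta-lactone to an allene.

My account of the step, bond by bond. C4-C8 breaks, which parts the methylene carbon from the carbonyl carbon. O3-C2 breaks in the same step, which parts the ring oxygen from the alkylidene carbon. With both of those gone, the ring falls into two fragments. One fragment is C8 with O3 and the carbonyl oxygen. There C8-O3 rises to a double bond, and C8 ends up with two double bonds to oxygen, which is carbon dioxide. The other fragment holds C2, C4 and the whole alkylidene group. There C4-C2 rises to a double bond, and C2 keeps its double bond to the alkene carbon. C2 is thus the central carbon of the allene, with C4 as its methylene end and the carbon bearing the benzyl group at the other end. Neighbour count as a check: C2 goes from three to two, C8 from three to two, C4 keeps its two hydrogens and goes from two carbons to one, O3 goes from two to one. No hydrogen moves, and the benzyl group changes no bond. The phenyl ring is the one ring left in the products.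

A bond's progress is the share made of its change in Wiberg bond order from end to end of the path; the energies, electronic, in the gas phase, at B3LYP-D3(BJ)/def2-SVP, count from the minimum at the reactant end of the path. The step has a barrier of 44.3 kcal/mol and a reaction energy of -2.8 kcal/mol. The saddle point in numbers: C4-C8 1.76 Å (bond order 0.58) and O3-C2 2.18 Å (bond order 0.18). 60%: so far, on the mean, the two breaking bonds have come at the saddle point; over 39 steps of the class, computed alike, the median is 61%, and the middle eight tenths run from 60% to 63%: this step lies at the lower edge of that span, within a point of its end. Up to a reaction energy of -3.5 kcal/mol, their median, these steps make up the more downhill half, with saddle points at a median of 62%; the other half at 61%: within a point of each other: in this class the two halves do not part; this step is of the less downhill half. Three classes computed alike, in the order of their median reaction energies, each with that median and with the median of how far the bonds have come at its saddle points: 177 steps of the kind an epoxidation of an alkene by a peracid (the Prilezhaev reaction): -53.6 kcal/mol, 27%; 138 steps of the kind a transfer of two hydrogens from formic acid to a carbonyl group, drawn as one step: -16.9 kcal/mol, 42%; this step's own class, 39 steps: -3.5 kcal/mol, 61%. In 0 of every 100 steps of this step's class the bond that stands in C4-C8's place is further along at the saddle point than the one in O3-C2's, in 97 the other way round; in 3 the two are level or no call can be made; in this step O3-C2 is the further along. Eight of ten or more of the steps of this step's class keep within 2 points of its median; allow for as much on a next step of the class.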